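Which bonds have to be made and broken between the labelled atoms of `Clc1cccc([C:11]2=[CH:5][C@H:3]3[CH:2]=[CH:6][C@@H:9]2[CH2:7][CH2:1]3)c1>>Clc1cccc(-[c:11]2[cH:5][cH:3][cH:2][cH:6][cH:9]2)c1.[CH2:7]=[CH2:1]`?

The step drawn here, read from left to right, is a retro-Diels-Alder loss of an alkene from a bicyclooctadiene to an arene.

Two bonds have to break, C3-C1 and C9-C7. No bond has to form between atoms that are apart in the reactant. Every other change is a change of bond order within the skeleton that is already there.

How are these atoms joined in the reactant? C3 and C9 are its two bridgehead carbons, each with one hydrogen, and three bridges of two carbons join them. One bridge is C5 and C11, joined by a double bond. The second is C2 and C6, also joined by a double bond. The third is C1 and C7, two methylene carbons joined by a single bond. C3 is bonded to C5, C2 and C1; C9 is bonded to C11, C6 and C7.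

What sits on the reacting atoms? C5, C2 and C6 each bear one hydrogen. C11 alone bears a substituent, a meta-chlorophenyl group. C9 is bonded to this substituted carbon, while C3 is bonded to C5, which bears hydrogen. The chlorine-bearing ring has no bond on the list of changes.

Which bond orders change? C7-C1 rises to a double bond. C3-C5, C3-C2, C11-C9 and C9-C6 gain double-bond character. C5-C11 and C6-C2, double as drawn in the reactant, become bonds of the same kind as those four.

What is new in the products? The six-membered ring of C11, C5, C3, C2, C6 and C9 is now a benzene ring, with one hydrogen on each atom but C11, which keeps the meta-chlorophenyl group. C7 and C1 leave as ethene, with two hydrogens on each.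

B3LYP-D3(BJ)/def2-SVP, gas phase, for energies, geometries and harmonic frequencies alike; in this class one molecule passes through the saddle point, and both barriers count from the reactant at its lowest located minimum.

The energy that vibrations keep at absolute zero, the zero-point energy, differs between starting point and saddle point: that difference is added.

A correction of -2.7 kcal/mol leads from 29.5 kcal/mol in electronic energy to 26.8 kcal/mol with zero-point energy.

113 reactions of the class are counted: their median correction is -2.7 kcal/mol, and four of five run from -3.0 kcal/mol to -2.5 kcal/mol.

For a further reaction of the class: its electronic barrier less 2.7 kcal/mol, margin 0.3 kcal/mol: enough in at least four of five counted reactions.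

29.5 kcal/mol less 2.7 kcal/mol leaves 26.8 kcal/mol; computed: 26.8 kcal/mol; the gap, 0.0 kcal/mol, lies inside the margin.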